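`FC(F)(F)c1ccc(/[C:4]([CH3:5])=[CH:8]/[CH:1]=[O:9])cc1`

Let's begin with what you can read off the drawing. C4 carries two groups: the methyl carbon C5, which holds H5, and an aryl ring with a trifluoromethyl group. C4 is also doubly bonded to C8, and C8 is joined to C1, the aldehyde carbon, whose carbonyl oxygen is O9. Here is the step: `FC(F)(F)c1ccc(/[C:4]([CH3:5])=[CH:8]/[CH:1]=[O:9])cc1>>FC(F)(F)c1ccc([C:4](=[CH2:5])/[CH:8]=[CH:1]\[OH:9])cc1`. The step drawn here, read from left to right, is a [1,5] sigmatropic shift of hydrogen from a methyl group, cis to the carbonyl group, to the oxygen of an enone or enal, giving a dienol.

Which bonds must change? H5 sits on C5 in the reactant and on O9 in the product, so H5-C5 breaks and H5-O9 forms. In the same step, C5-C4 rises to a double bond, C4-C8 drops to a single bond, C8-C1 rises to a double bond and C1-O9 drops to a single bond.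

What would you expect from these structures alone? The forecaster reasoned that the product would lie above the reactant, because an aldehyde carbonyl should be more stable than an enol. The transition state should then resemble the product and should be late. The forecaster argued that H5 had to be lifted off C5 before it could approach O9, so H5-C5 should change ahead of H5-O9. The forecaster thought that bringing C5 and O9 within reach would distort the chain. It expected the product's higher energy to push the barrier up further. The forecaster concluded that the path would run in one continuous stage through a single transition state.

Now to the calculation. Energies are given in electronic energy at B3LYP-D3(BJ)/def2-SVP in the gas phase and a barrier is counted from the minimum at the reactant end of the path, unless something else is named. The bond orders are of Wiberg's kind, in the IAO basis and the charges are IAO charges.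

Put your finger on H5 and its two partners, O9 and C5: once 3% of the stretch of the path in which the bonds change lies behind, the electronic energy at B3LYP-D3(BJ)/def2-SVP in the gas phase has come to 9.5 kcal/mol above the minimum at the reactant end of the path; H5-O9 measures 1.81 Å (bond order 0.05), H5-C5 measures 1.10 Å (0.87).

Where does the transition state lie? 42% of the stretch of the path in which the bonds change lies before the transition state. As for its character, the blind forecast that the transition state would be late does not hold: early or late is judged here by the bond orders: on average the two forming and breaking bonds have come 53% of their way at the transition state (early under 40%, late over 60%), which makes it central; the place on the way, in per cent of the stretch, is a second measure.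

Do H5-C5 and H5-O9 change together or one after the other? At the transition state, H5-C5 and H5-O9 are about equally far along. H5-C5 reaches half of its change at 40% of the stretch of the path in which the bonds change, and H5-O9 reaches half of its change at 42% of that stretch. The blind forecast that H5-C5 would change before H5-O9 along the path stays open: the calculation does not settle it.

And the shape of the whole path? The forecast that the path would run in one stage holds: along the path the bonds change in one stage.

How high is the summit? The calculation puts it at a barrier of 28.3 kcal/mol above the minimum at the reactant end of the path, in electronic energy at ωB97M-V/def2-TZVP//B3LYP-D3(BJ)/def2-SVP in the gas phase. The path itself carries a barrier of 26.3 kcal/mol above the minimum at the reactant end of the path, in electronic energy at B3LYP-D3(BJ)/def2-SVP in the gas phase. The blind forecast of 38.0 kcal/mol for the barrier in electronic energy above the minimum at the reactant end of the path at B3LYP-D3(BJ)/def2-SVP in the gas phase turned out 11.7 kcal/mol too high.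

Now look at H5-O9 and H5-C5 on the other side of the summit: once 97% of the stretch of the path in which the bonds change lies behind, the electronic energy at B3LYP-D3(BJ)/def2-SVP in the gas phase has come to 13.2 kcal/mol above the minimum at the reactant end of the path; H5-O9 measures 0.98 Å (bond order 0.77), H5-C5 measures 1.91 Å (0.07). At 97% of that stretch the path is not yet at its end: the energy there lies 3.5 kcal/mol above the minimum at the product end of the path. The calculation finds a reaction energy that comes to 9.7 kcal/mol between the minima at the two ends of the path, in electronic energy at B3LYP-D3(BJ)/def2-SVP in the gas phase.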